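The ring in which the bonds change has five atoms, and we put the whole reaction on the board around it: `[CH:9]#[N+:7][O-:5].Fc1cc(F)cc([C:3]#[N:6])c1>>Fc1cc(F)cc(-[c:3]2[o:5][n:7][cH:9][n:6]2)c1`. The step drawn here, read from left to right, is a 1,3-dipolar cycloaddition of a nitrile oxide to a cyano group. Partner A is `[CH:9]#[N+:7][O-:5]`, which bears O5, N7 and C9, and partner B is `[N:6]#[C:3]c1cc(F)cc(F)c1`, which bears C3 and N6.

Let us walk round the ring on the board. We start at O5 and pass N7 and C9 on partner A, then cross to N6 and C3 on partner B, and from C3 we come home to O5. Two bonds form between the partners: C9-N6 and O5-C3. On the left, C9-N7 and N6-C3 are drawn as triple bonds; on the right, both lie in the new ring. O5 carries the formal negative charge and N7 the formal positive one. C9 carries a hydrogen, and C3 carries the benzene ring with its two fluorine atoms.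

That leaves us several open questions. Do the two new bonds come in one stage or in two? How long are they at the transition state, and how far has each of them come? Where does that structure lie between the two ends of the path?

We begin with the shape of the path: along the path the bonds change in one stage. The saddle point has C9-N6 at 2.01 Å and O5-C3 at 2.33 Å at the transition state. For comparison, the new ring has C9-N6 measuring 1.37 Å at the product end of the path and O5-C3 measuring 1.34 Å.

Now we want a measure of progress. By bond order is meant the Wiberg bond order in the IAO basis, by charge the IAO charge, at B3LYP-D3(BJ)/def2-SVP. The bond order of C9-N6 at the transition state, 0.34, is larger than that of O5-C3, 0.19. C9-N6 stands at 27% of its change in bond order at the transition state, and O5-C3 stands at 17% of its change in bond order. Along the path O5-C3 lags behind C9-N6. Inside the two partners, the saddle point shows a bond order of 2.17 for C9-N7 at the transition state, a bond order of 2.57 for N6-C3 and a bond order of 1.37 for N7-O5. On average the two forming bonds stand at 22% of their change in bond order, and this is an early transition state.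

Which partner gives electrons? The gap from the HOMO of partner A to the LUMO of partner B at B3LYP-D3(BJ)/def2-SVP, 5.4 eV, is smaller than the gap from the HOMO of partner B to the LUMO of partner A at B3LYP-D3(BJ)/def2-SVP, 8.0 eV. At the saddle point itself we find a net charge of -0.02 e on partner A at the transition state and a net charge of 0.02 e on partner B at the transition state.

Now we can ask how high the climb is. Unless the sentence names something else, read every energy as enthalpy at ωB97M-V/def2-TZVP on geometries from B3LYP-D3(BJ)/def2-SVP in the gas phase and every barrier as measured from the separated molecules. The calculation gives a barrier that comes to 15.8 kcal/mol above the separated molecules, in enthalpy at ωB97M-V/def2-TZVP//B3LYP-D3(BJ)/def2-SVP in the gas phase.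

What does it cost, in electronic energy, to bend each partner into shape, and what comes back from their contact? The 21.2 kcal/mol of electronic energy to distort partner A, the 4.0 kcal/mol of electronic energy to distort partner B and the electronic interaction energy of -13.3 kcal/mol between them add up to the barrier of 11.9 kcal/mol in electronic energy above the separated molecules at B3LYP-D3(BJ)/def2-SVP in the gas phase.

One question remains on the board: where does the step end? It ends with a -57.7 kcal/mol reaction energy between the separate, relaxed molecules of the two sides, in enthalpy at ωB97M-V/def2-TZVP//B3LYP-D3(BJ)/def2-SVP in the gas phase.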